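The 3-furyl member is drawn as `Fc1ccc([C:6]#[N+:9][CH2-:4])cc1.C[C:8]#[C:3]c1ccoc1>>C[C:8]1=[C:3](c2ccoc2)[CH2:4][N:9]=[C:6]1c1ccc(F)cc1`, and the 2-furyl member as `Fc1ccc([C:6]#[N+:9][CH2-:4])cc1.C[C:8]#[C:3]c1ccco1>>C[C:8]1=[C:3](c2ccco2)[CH2:4][N:9]=[C:6]1c1ccc(F)cc1`. The two reactions shown share their class: either one, taken from left to right as drawn, is a 1,3-dipolar cycloaddition of a nitrile ylide to an alkyne. Both reactions share one left-hand molecule, the nitrile ylide `[CH2-:4][N+:9]#[C:6]c1ccc(F)cc1`, whose chain runs from C6, the carbon bearing the fluorophenyl group, through N9 to the methylene carbon C4, with a formal positive charge on N9 and a formal negative charge on C4. Its partner in each reaction is an alkyne with a methyl group on C8 and a furyl group on C3: `C[C:8]#[C:3]c1ccoc1` in the 3-furyl member, `C[C:8]#[C:3]c1ccco1` in the 2-furyl member. Each right-hand side is one uncharged molecule with a five-membered ring of C3, C4, N9, C6 and C8: `C[C:8]1=[C:3](c2ccoc2)[CH2:4][N:9]=[C:6]1c1ccc(F)cc1` for the 3-furyl member, `C[C:8]1=[C:3](c2ccco2)[CH2:4][N:9]=[C:6]1c1ccc(F)cc1` for the 2-furyl member. Two bonds are new on the right-hand side: C6-C8 and C4-C3. No connection between atoms is gone in either reaction. C8-C3, a triple bond on the left-hand side, stands as a double bond on the right-hand side, and the carbon-nitrogen triple bond of the ylide stands as a carbon-nitrogen double bond. The one group that is changed is the furyl group. It sits directly on C3 on both sides, on an atom whose bonds change: at one end of the alkyne on the left-hand side, and on the ring carbon bonded to C4 and C8 on the right-hand side. In the 3-furyl member the furan carbon bonded to C3 has carbons as its ring neighbours; in the 2-furyl member it has the ring oxygen as one ring neighbour. For both members the reaction energy is taken between the separate, relaxed molecules of the two sides, right-hand side less left-hand side; lower means further towards the negative; at 1.0 kcal/mol or less apart, two reaction energies are too close to call; reactants and products keep the structures optimised at B3LYP-D3(BJ)/def2-SVP, where their harmonic frequencies are computed as well; the level B3LYP-D3(BJ)/def2-SVP and the gas phase are common to the four reaction energies; each free energy is that of ideal gases at 1 atm and 298.15 K; two molecules end as one in both reactions: translation and rotation are given up for vibration, a loss of entropy that the free energy counts and the electronic energy does not. The 3-furyl member's reaction energy in electronic energy amounts to -89.7 kcal/mol, the 2-furyl member's to -92.1 kcal/mol; the 2-furyl member's reaction energy is the lower of the two, by 2.4 kcal/mol. The 3-furyl member has a reaction energy of -68.3 kcal/mol in free energy, the 2-furyl member one of -72.0 kcal/mol; the 2-furyl member's reaction energy is the lower of the two, by 3.7 kcal/mol. Subtracting the 3-furyl member's reaction energy from the 2-furyl member's gives the energy of a formal exchange: the 2-furyl member's reaction forwards, the 3-furyl member's backwards. On going from electronic energy to free energy the reaction energy of the 3-furyl member shifts by +21.4 kcal/mol, the one of the 2-furyl member by +20.1 kcal/mol; the difference reads -2.4 kcal/mol in electronic energy and -3.7 kcal/mol in free energy and so changes by 1.3 kcal/mol. For this class the count runs over 330 pairs, which draw on 305 reactions: the median sizes are 19.2 kcal/mol for the shift of a reaction energy and 0.4 kcal/mol for the change of a difference; in eight pairs out of ten the change stays at 0.8 kcal/mol or less; of 193 pairs with a lower member in electronic energy, that member is still the lower in free energy in 169, the other one in none, and the call is too close in 24; this pair is one of the pairs counted for the class. For a pair of the class that was not counted, no correction is applied: the difference in electronic energy is taken over in free energy, and eight times out of ten that misses by 0.8 kcal/mol or less; the lower member stays the lower in 169 of 193 pairs that can be ranked; a difference changes by 0.4 kcal/mol in the median, a reaction energy on its own shifts by 19.2 kcal/mol: at least twice as much; agreement between the two settings is counted; the accuracy of the harmonic treatment is a separate matter. In this pair the difference changes by 1.3 kcal/mol, outside the rule's 0.8 kcal/mol; in electronic energy as in free energy, the lower reaction energy belongs to the 2-furyl member.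

How often such an estimate holds was counted on some computed cases of the class; for further cases it may hold less often.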